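What sits on the reacting atoms, before any energy is asked for? The step as drawn is `CC[N+:4](=[CH2:8])[O-:9].C[C:1](C1OCCO1)=[CH2:7]>>CC[N:4]1[CH2:8][C@:1](C)(C2OCCO2)[CH2:7][O:9]1`. In `[CH2:8]=[N+:4]([O-:9])CC`, N4 carries an ethyl group and O9 the negative charge, while C8 is a bare methylene end with no substituent. In `[CH2:7]=[C:1](C)C1OCCO1`, C7 is a bare methylene end as well, and C1 carries a methyl group and a dioxolane ring. As drawn, from left to right, this step is a 1,3-dipolar cycloaddition of a nitrone to an alkene.

Which bonds have to change? C8-C1 forms and O9-C7 forms. C8-N4 drops to a single bond, and C1-C7 drops to a single bond. The atoms N4, C8, C1, C7 and O9 end up in a five-membered ring. C1 ends up as a quaternary carbon, bonded to C8, C7, the methyl group and the dioxolane ring.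

What could be foreseen from that alone? The forecaster reasoned that the open carbon end C8 would make the dipole reactive. It expected bond formation at the fully substituted C1 to cost energy and to push the barrier up. The forecaster reasoned that the reaction should be strongly exothermic with two sigma bonds replacing two pi bonds. It expected the quaternary carbon and the new ring to take a little of that back.

A sceptic first asks on what terms any number is quoted. The level is ωB97M-V/def2-TZVP//B3LYP-D3(BJ)/def2-SVP in the gas phase, the energies are given in electronic energy and a barrier is counted from the separated molecules, unless something else is named. How high, then, is the saddle point? The calculation finds a 13.7 kcal/mol barrier above the separated molecules, in electronic energy at ωB97M-V/def2-TZVP//B3LYP-D3(BJ)/def2-SVP in the gas phase. The blind forecast of 17.5 kcal/mol for the barrier in electronic energy above the separated molecules at ωB97M-V/def2-TZVP//B3LYP-D3(BJ)/def2-SVP in the gas phase lies 3.8 kcal/mol over the calculated value.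

Does the count depend on its starting point? The two partners also form a complex. That start yields a 19.2 kcal/mol barrier above the complex of the two partners, in electronic energy at ωB97M-V/def2-TZVP//B3LYP-D3(BJ)/def2-SVP in the gas phase. How far apart do the two zeros lie on the geometry's own level? Counted from the complex of the two partners the barrier in electronic energy at B3LYP-D3(BJ)/def2-SVP in the gas phase is 7.7 kcal/mol higher than counted from the separated molecules. One caution: in a basis of this size each partner borrows the other's basis functions once the two are close, which lowers the complex and the transition state by a few kcal/mol against the separated molecules (basis-set superposition).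

What happens if the structures stay and only the method changes? Keeping the structures of the saddle point and of the minima on both sides as B3LYP-D3(BJ)/def2-SVP gave them, the barrier in electronic energy above the separated molecules in the gas phase is 7.7 kcal/mol at B3LYP-D3(BJ)/def2-SVP, 17.1 kcal/mol at B3LYP/6-31G(d), 13.8 kcal/mol at B3LYP-D3(BJ)/def2-TZVP, 15.6 kcal/mol at ωB97X-D/def2-TZVP and 13.7 kcal/mol at ωB97M-V/def2-TZVP. Each shift has to be read against the level that built the geometries. In electronic energy in the gas phase, the change from B3LYP-D3(BJ)/def2-SVP to B3LYP/6-31G(d)//B3LYP-D3(BJ)/def2-SVP raises the barrier, counted from the separated molecules, by 9.4 kcal/mol. In electronic energy in the gas phase, the change from B3LYP-D3(BJ)/def2-SVP to B3LYP-D3(BJ)/def2-TZVP//B3LYP-D3(BJ)/def2-SVP raises the barrier, counted from the separated molecules, by 6.1 kcal/mol, and in electronic energy in the gas phase, the change from B3LYP-D3(BJ)/def2-SVP to ωB97X-D/def2-TZVP//B3LYP-D3(BJ)/def2-SVP raises the barrier, counted from the separated molecules, by 7.9 kcal/mol.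

What does a continuum solvent do to the same count? Two solvents can be asked, each through two models. At B3LYP-D3(BJ)/def2-SVP, in electronic energy, a conductor-like polarizable continuum model of acetonitrile in place of the gas phase raises the barrier, counted from the separated molecules, by 3.5 kcal/mol, and at B3LYP-D3(BJ)/def2-SVP, in electronic energy, the SMD (solvation model based on density) continuum model of acetonitrile in place of the gas phase raises the barrier, counted from the separated molecules, by 2.9 kcal/mol. The other solvent gives its own pair. At B3LYP-D3(BJ)/def2-SVP, in electronic energy, a conductor-like polarizable continuum model of toluene in place of the gas phase raises the barrier, counted from the separated molecules, by 1.9 kcal/mol, and at B3LYP-D3(BJ)/def2-SVP, in electronic energy, the SMD (solvation model based on density) continuum model of toluene in place of the gas phase raises the barrier, counted from the separated molecules, by 1.8 kcal/mol.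

Finally, where does the step lead? The step has a reaction energy that comes to -34.5 kcal/mol between the separate, relaxed molecules of the two sides, in electronic energy at ωB97M-V/def2-TZVP//B3LYP-D3(BJ)/def2-SVP in the gas phase. The blind forecast of -36.0 kcal/mol for the reaction energy in electronic energy between the separate, relaxed molecules of the two sides at ωB97M-V/def2-TZVP//B3LYP-D3(BJ)/def2-SVP in the gas phase lies 1.5 kcal/mol under the calculated value and counts as a hit. Its path has a reaction energy that comes to -28.5 kcal/mol between the minima at the two ends of the path, in electronic energy at ωB97M-V/def2-TZVP//B3LYP-D3(BJ)/def2-SVP in the gas phase. The geometry's own method has a reaction energy that comes to -22.8 kcal/mol between the minima at the two ends of the path, in electronic energy at B3LYP-D3(BJ)/def2-SVP in the gas phase.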